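`[CH:1]#[N+:7][CH2-:6].C[C:3]#[C:8]c1ccc(F)cc1>>C[C:3]1=[C:8](c2ccc(F)cc2)[CH:1]=[N:7][CH2:6]1`

`C[C:1]#[N+:7][CH2-:6].C[C:3]#[C:8]c1ccc(F)cc1>>C[C:1]1=[N:7][CH2:6][C:3](C)=[C:8]1c1ccc(F)cc1`

Each of the two reactions drawn here, read from left to right, is a 1,3-dipolar cycloaddition of a nitrile ylide to an alkyne.

Same in the hydrogen member and the methyl member: the alkyne partner. Its triple-bond carbons are C3 and C8, with a methyl group on C3 and a phenyl ring on C8 that carries fluorine para to the alkyne. Also the same is the core of the nitrile ylide: C1 is triple-bonded to N7, which has the formal positive charge, and N7 is singly bonded to C6, a methylene end with the formal negative charge. Two bonds form in each reaction, C1-C8 and C6-C3, and none is drawn as breaking. The C8-C3 triple bond of the alkyne is drawn as a double bond in the product. The one change is on the ylide: C1 bears a hydrogen in the hydrogen member and a methyl group in the methyl member. This group stands directly on a reacting atom, C1, one end of the new C1-C8 bond. Each product is a five-membered ring made of C1, N7, C6, C3 and C8, with a carbon-nitrogen double bond at N7. C6 ends up as the ring methylene, and the alkyne's methyl group and fluorophenyl ring stay on C3 and C8.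

Two barriers that lie 1.0 kcal/mol or less apart count as too close to call; a barrier means, for both members, the height above the separated molecules; the level and the medium stay the same throughout: B3LYP-D3(BJ)/def2-SVP, in the gas phase; both kinds of energy rest on the geometries computed at B3LYP-D3(BJ)/def2-SVP, and the harmonic frequencies are computed there too; a free energy here means 298.15 K and an ideal gas at 1 atm for every molecule; at the saddle point the two molecules move as one: of two molecules' translation and rotation only one molecule's is left, and the free energy counts that loss where the electronic energy does not.

In electronic energy one finds a barrier of 10.0 kcal/mol for the hydrogen member and of 6.9 kcal/mol for the methyl member; between the two lies a gap of 3.1 kcal/mol, the methyl member being the lower.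

The hydrogen member comes to a barrier of 23.3 kcal/mol in free energy, the methyl member to one of 19.9 kcal/mol; between the two lies a gap of 3.4 kcal/mol, the methyl member being the lower.

Between electronic energy and free energy the two barriers move by +13.3 kcal/mol (the hydrogen member) and +13.0 kcal/mol (the methyl member); taken as the methyl member's barrier less the hydrogen member's, the gap is -3.1 kcal/mol in electronic energy and -3.4 kcal/mol in free energy, a move of 0.3 kcal/mol.

With 136 pairs of 153 reactions of this class counted, a gap moves by 0.5 kcal/mol in the median where a barrier moves by 12.6 kcal/mol (sizes alone), and by 1.1 kcal/mol or less in eight pairs of ten; among the 99 pairs with a called gap in electronic energy the order is the same in free energy for 86, the other way round for 1 and too close to call for 12; the count takes in this pair too.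

If a further pair of this class is in question, take the gap in electronic energy as the estimate of the gap in free energy, usually to within 1.1 kcal/mol; a single barrier is another matter: its median move, 12.6 kcal/mol, is at least twice the gap's, 0.5 kcal/mol; the 1.1 kcal/mol comes from the spread of the gaps' moves and says nothing of the error of the harmonic treatment.

This pair's own move of the gap, 0.3 kcal/mol, lies within the 1.1 kcal/mol that covers eight cases of ten; the methyl member has the lower barrier in electronic energy and in free energy alike: the order holds.

How often such an estimate holds was counted on some computed cases of the class; for further cases it may hold less often.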